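The 2-chlorophenyl member: `Clc1ccccc1[N:3]=[N+:1]=[N-:8].NC(=O)[CH:5]=[CH2:6]>>NC(=O)[C@@H:5]1[N:8]=[N:1][N:3](c2ccccc2Cl)[CH2:6]1`. The methyl member: `C[N:3]=[N+:1]=[N-:8].NC(=O)[CH:5]=[CH2:6]>>C[N:3]1[N:1]=[N:8][C@H:5](C(N)=O)[CH2:6]1`. Taken from left to right as drawn, the one reaction is a 1,3-dipolar cycloaddition of an azide to an alkene and so is the other.

The single change between the two reactions is the group on N3: a 2-chlorophenyl ring in the 2-chlorophenyl member, a methyl group in the methyl member. On the left-hand side of each stand two molecules. One is an azide, a chain of the three nitrogen atoms N3, N1 and N8, with a formal positive charge on N1 and a formal negative charge on N8. The other is acrylamide, whose carbon-carbon double bond C6-C5 carries the amide group on C5 and ends in a methylene carbon, C6. On the right-hand side of each stands one molecule, a ring of five atoms in the sequence N3, N1, N8, C5, C6, free of formal charges. It has two bonds that the left-hand side lacks: N3-C6 and N8-C5. N3-N1 drops to a single bond, and C6-C5 drops to a single bond. The changed group is bonded directly to N3 on both sides and thus stands on an atom whose bonds change: on the left-hand side at the end of the azide chain, on the right-hand side on the ring nitrogen that carries the new bond N3-C6.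

Structures are not part of the comparison: reactants and products are those optimised at B3LYP-D3(BJ)/def2-SVP for both levels; a difference of 1.0 kcal/mol or less is too close to call; above that, the lower reaction energy is the more negative or less positive one; gas phase and electronic energy are common to the four reaction energies; for both members the reaction energy is taken between the separate, relaxed molecules of the two sides, right-hand side less left-hand side. At B3LYP/def2-SVP the reaction energy of the 2-chlorophenyl member is -23.8 kcal/mol and that of the methyl member -26.3 kcal/mol, so that the methyl member lies 2.5 kcal/mol lower. The 2-chlorophenyl member has a reaction energy of -30.3 kcal/mol at B3LYP-D3(BJ)/def2-SVP, the methyl member one of -31.9 kcal/mol; the methyl member's reaction energy is the lower of the two, by 1.6 kcal/mol. The methyl member's reaction energy less the 2-chlorophenyl member's equals the energy of an exchange on paper, in which the methyl member's reaction runs forwards and the 2-chlorophenyl member's backwards. The 2-chlorophenyl member's reaction energy shifts by -6.5 kcal/mol between B3LYP/def2-SVP and B3LYP-D3(BJ)/def2-SVP; the methyl member's shifts by -5.6 kcal/mol; the difference was -2.5 kcal/mol and becomes -1.6 kcal/mol: a change of 0.9 kcal/mol. Within the class (490 counted pairs from 505 reactions), by size, reaction energies shift by 7.2 kcal/mol in the median and differences change by 0.7 kcal/mol; eight in ten differences change by no more than 1.2 kcal/mol; a lower member can be named at B3LYP/def2-SVP in 353 pairs: at B3LYP-D3(BJ)/def2-SVP the same member is lower in 310, the other in none, and the call is too close in 43; this pair was itself counted. For one more pair from the class, take the difference at B3LYP-D3(BJ)/def2-SVP to be its value at B3LYP/def2-SVP: within 1.2 kcal/mol of that value eight times out of ten; the lower member stays the lower in 310 of 353 pairs that can be ranked; for a single reaction energy the median shift is 7.2 kcal/mol, two times the difference's 0.7 kcal/mol or more; the counts compare one setting with the other and give no verdict on either level. This pair: a change of 0.9 kcal/mol in the difference, within the 1.2 kcal/mol that covers eight pairs in ten; and the methyl member keeps the lower reaction energy from B3LYP/def2-SVP to B3LYP-D3(BJ)/def2-SVP.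

How often such an estimate holds was counted on some computed cases of the class; for further cases it may hold less often.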